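To one who sees only the structures, `COC(=O)[c:4]1[n:3][n:2][n:6](-c2cccc(C#N)c2)[n:8]1>>COC(=O)[C:4]#[N+:8][N-:6]c1cccc(C#N)c1.[N:3]#[N:2]` is a five-membered ring that gives up N2 and N3 as dinitrogen. The step drawn here, read from left to right, is a loss of dinitrogen from a 2,5-disubstituted tetrazole to a nitrile imine. The ring runs from C4 through N3, N2, N6 and N8 back to C4. C4 carries the methyl ester group, and N6 carries a phenyl ring with a cyano group in the meta position. The bonds C4-N3 and N6-N2 break. N2 and N3 leave as `N#N`, and C4, N8 and N6 remain in `COC(=O)[C:4]#[N+:8][N-:6]c1cccc(C#N)c1`, which has a positive formal charge on N8 and a negative one on N6.

The forecaster reasoned that the triple bond of dinitrogen would be the driving force of the step. It argued that the price would be the loss of a stable ring and the making of a charge-separated dipole. The forecaster judged that the substituents would matter only at the margins. The ester group on C4 should stabilise the forming nitrile carbon by conjugation and should lower the barrier a little. The forecaster reasoned that the cyanophenyl group on N6 could not spread a developing negative charge by conjugation from the meta position, so it would be roughly neutral. The forecaster concluded that these costs and small corrections would fix the barrier. The forecaster reasoned that the product side would lie uphill. It reasoned that the stabilisation of the ring would be largely lost before the triple bond was fully gained. The transition state should therefore be late, with both breaking bonds stretched beyond a normal single bond. C4-N3 was expected to be the weaker link and should be the longer of the two. The forecaster thought that N6-N2 would hold on longer because the nitrogen framework would still keep part of its ring character.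

What follows is electronic energy with zero-point energy at ωB97M-V/def2-TZVP on geometries from B3LYP-D3(BJ)/def2-SVP in the gas phase wherever nothing else is named, with each barrier counted from the minimum at the reactant end of the path. The calculation gives a barrier in electronic energy with zero-point energy above the minimum at the reactant end of the path at ωB97M-V/def2-TZVP//B3LYP-D3(BJ)/def2-SVP in the gas phase that comes to 38.9 kcal/mol. The blind forecast of 38.0 kcal/mol for the barrier in electronic energy with zero-point energy above the minimum at the reactant end of the path at ωB97M-V/def2-TZVP//B3LYP-D3(BJ)/def2-SVP in the gas phase came out 0.9 kcal/mol too low, which counts as a hit. The step as drawn carries a 12.4 kcal/mol reaction energy in electronic energy with zero-point energy between the minima at the two ends of the path at ωB97M-V/def2-TZVP//B3LYP-D3(BJ)/def2-SVP in the gas phase.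

The geometry comes next. The ring carries C4-N3 measuring 1.36 Å at the reactant end of the path. Next comes C4-N3 measuring 1.79 Å at the transition state, and the forecast of 2.05 Å for C4-N3 came out 0.26 Å too long. The ring also holds N6-N2 measuring 1.34 Å at the reactant end of the path. The path then brings N6-N2 measuring 2.38 Å at the transition state; the forecast of 1.85 Å for N6-N2 came out 0.53 Å too short.

The charges are IAO charges and the bond orders are of Wiberg's kind, in the IAO basis, at B3LYP-D3(BJ)/def2-SVP. The charges set N6 with a charge of 0.16 e at the reactant end of the path beside N6 with a charge of -0.18 e at the transition state. The departing pair shows N3 with a charge of -0.17 e at the reactant end of the path beside N3 with a charge of 0.02 e at the transition state. Among the ring bonds that break, the bond order of N6-N2 at the transition state, 0.20, is smaller than that of C4-N3, 0.49. Elsewhere in the ring the calculation has C4-N8 with a bond order of 1.80 at the transition state and N2-N3 with a bond order of 2.65. Along the path N6-N2 changes before C4-N3. The path runs in two stages through a single transition state, with no minimum between them. C4-N3 has made 63% of its change in bond order at the transition state, and N6-N2 has made 84% of its change in bond order. The blind forecast that C4-N3 would be the weaker link and that N6-N2 would hold on longer is therefore a miss. The two breaking bonds have made 74% of their change in bond order on average, with a synchronicity of 0.86 at the transition state. The blind forecast that the transition state would be late holds: this is a late transition state.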